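A: On seeing `[CH3:5][C@H:8]1CC[O:4]1` and its two products, the forecaster thought of the step run backwards. It pictured the divalent carbon of `[C-]1=[O+]CC1` pushing itself into a bond of methane.

B: Let us fix the atoms before going on. What do the drawn structures say?

A: The reactant is a four-membered ring with one oxygen, O4. The ring carbon C8 next to O4 carries the methyl carbon C5 and the hydrogen H8. C5-C8 breaks, C8-H8 breaks, and C5-H8 forms. Methane, `C`, leaves. C8 keeps only its two ring neighbours and is drawn with a negative formal charge beside a positive O4.

B: And what did the reverse view give the forecaster?

A: The forecaster reasoned that such an insertion should need little activation. It reasoned that the forward barrier would therefore stand only slightly above the reaction energy. The forecaster judged that energy to be very large, since it thought that the bonding given up would outweigh the bonding won. It thought that donation from the oxygen would give back only part of the loss.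

B: Then the place of the saddle point followed from that argument?

A: Yes. The forecaster concluded that the transition state would sit toward the product side. It pictured H8 caught between the two carbons, and it expected both bonds to H8 to be stretched beyond ordinary values. The forecaster expected C5-H8 to be the somewhat longer of the two.

B: Good. Now the optimised saddle point. Where is H8 with respect to C8?

A: At the start of the path the structure has a C8-H8 distance of 1.11 Å at the reactant end of the path, and the saddle point shows a C8-H8 distance of 1.19 Å at the transition state. The forecast of 1.26 Å for C8-H8 was 0.07 Å too long, which counts as a hit.

B: And on the methyl side?

A: The computed geometry has a C5-H8 distance of 1.49 Å, against a C5-H8 distance of 1.10 Å at the product end of the path. On that distance, the blind forecast of 1.38 Å for C5-H8 at the transition state was 0.11 Å too short, which counts as a hit.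

B: The carbon-carbon bond is the third side of the three-membered ring formed by C5, H8 and C8. How does it stand?

A: It goes from a C5-C8 distance of 1.51 Å at the reactant end of the path to a C5-C8 distance of 2.31 Å at the transition state.

B: Lengths alone do not tell how much bonding remains. What do the bond orders say?

A: A convention is needed here: bond orders are Wiberg bond orders in the IAO basis and charges are IAO charges, at B3LYP-D3(BJ)/def2-SVP. The saddle point then carries a bond order of 0.68 for C8-H8 at the transition state and a bond order of 0.59 for C5-C8. For the new bond the analysis yields a bond order of 0.26 for C5-H8.

B: O4 lies outside that small ring. Does its bond to C8 take part?

A: The same analysis assigns a bond order of 1.17 for C8-O4.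

B: How much of the whole change do these values amount to?

A: C5-C8 has made 42% of its change in bond order, while C5-H8 has made 27% of its change in bond order. Over the set, the three forming and breaking bonds have made 32% of their change in bond order on average.

B: That brings us to the position of the saddle point along the path.

A: The blind forecast that the transition state would be late does not hold: this is an early transition state.

B: Is there any intermediate stop on the way?

A: In the calculation, the path runs in one stage.

B: Then the energies. What is the convention?

A: For everything that comes now, unless something else is named, an energy here is an electronic energy at M06-2X/def2-TZVP on geometries from B3LYP-D3(BJ)/def2-SVP in the gas phase, and a barrier is counted from the minimum at the reactant end of the path. Between the two end points lies a reaction energy in electronic energy between the minima at the two ends of the path at M06-2X/def2-TZVP//B3LYP-D3(BJ)/def2-SVP in the gas phase that comes to 62.3 kcal/mol.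

B: And how high is the saddle point itself? Give the other methods as well.

A: The geometry method itself yields an 86.5 kcal/mol barrier in electronic energy above the minimum at the reactant end of the path at B3LYP-D3(BJ)/def2-SVP in the gas phase. A second single-point method returns a 90.9 kcal/mol barrier in electronic energy above the minimum at the reactant end of the path at ωB97M-V/def2-TZVP//B3LYP-D3(BJ)/def2-SVP in the gas phase. The reference method comes to a 91.7 kcal/mol barrier in electronic energy above the minimum at the reactant end of the path at M06-2X/def2-TZVP//B3LYP-D3(BJ)/def2-SVP in the gas phase. At this level the barrier stands further above the reaction energy than the forecaster expected.

B: The closing item is the height.

A: The blind forecast of 84.0 kcal/mol for the barrier in electronic energy above the minimum at the reactant end of the path at M06-2X/def2-TZVP//B3LYP-D3(BJ)/def2-SVP in the gas phase was 7.7 kcal/mol too low.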